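In `CC(C)C[C:9](/[CH:7]=[CH:2]\[CH:8]=[CH:1]\C)=[C:3]=O>>CC(C)C[C:9]1=[CH:7][CH:2]=[CH:8][C@@H:1](C)[C:3]1=O` the bonds to be made and broken lie among the labelled atoms C1, C2, C3, C7, C8 and C9. As drawn, from left to right, this step is a six-electron ring closure of a dienylketene to a cyclohexa-2,4-dienone.

One bond forms, C3-C1, and none breaks outright; the other five changes are changes of bond order along the carbon chain. The reactant is a ketene. C3 carries no hydrogen and bears the oxygen by a double bond, and a second double bond joins it to C9. C9 carries no hydrogen either: its two further substituents are an isobutyl group and the dienyl chain, which begins at C7. That chain runs from C7 through C2 and C8 to C1, with double bonds between C7 and C2 and between C8 and C1, and a single bond between C2 and C8. The double bond between C7 and C2 is drawn with C9 and C8 on the same side, and the double bond between C8 and C1 with C2 and the methyl group on opposite sides. C7, C2 and C8 each bear one hydrogen, and C1 bears one hydrogen and the methyl group.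

As C3-C1 forms, C3-C9 drops to a single bond, C9-C7 rises to a double bond, C7-C2 drops to a single bond, C2-C8 rises to a double bond and C8-C1 drops to a single bond. The product holds a new six-membered carbon ring, with C3 as its ketone carbon and C1 as a stereocentre that bears the methyl group and one hydrogen.

Electronic energies in the gas phase, barriers from the reactant at its lowest located minimum; both levels on geometries from B3LYP-D3(BJ)/def2-SVP. The barrier of this step: 8.3 kcal/mol at B3LYP-D3(BJ)/def2-SVP; 11.3 kcal/mol at ωB97M-V/def2-TZVP; the move, +3.0 kcal/mol. Of its class 83 steps are computed alike: for them that move has a median of +2.8 kcal/mol, and eight of ten lie between +2.2 kcal/mol and +3.4 kcal/mol: this step lies inside that span. The barrier at B3LYP-D3(BJ)/def2-SVP with the class's median added came within 0.6 kcal/mol of the barrier at ωB97M-V/def2-TZVP in eight of ten or more of these steps: allow for as much on a next step of the class. For this step too the sum came within the allowance: 11.1 kcal/mol, 0.2 kcal/mol from its barrier at ωB97M-V/def2-TZVP; taken as it is, the barrier at B3LYP-D3(BJ)/def2-SVP misses that at ωB97M-V/def2-TZVP by 3.0 kcal/mol; this step is one of the 83 steps counted.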